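`CN(C)C(=O)[C@H:5]1[CH2:11][C@@H:10]2[CH:4]=[CH:8][C@H:3]1[CH:6]=[CH:9]2>>CN(C)C(=O)[CH:5]=[CH2:11].[cH:10]1[cH:4][cH:8][cH:3][cH:6][cH:9]1`

`N#CC[C@@H:5]1[CH2:11][C@H:10]2[CH:4]=[CH:8][C@@H:3]1[CH:6]=[CH:9]2>>N#CC[CH:5]=[CH2:11].[cH:10]1[cH:4][cH:8][cH:3][cH:6][cH:9]1`

Read from left to right, both reactions drawn here are of one class: each is a retro-Diels-Alder loss of an alkene from a bicyclooctadiene to an arene.

The single change between the two structures is the group on C5: the dimethylcarbamoyl member carries there a carbonyl carbon bonded to oxygen and to a dimethylamino nitrogen, and the cyanomethyl member a methylene carbon bonded to a cyano group. The rest of the skeleton carries hydrogen alone. In each reactant, the bridgehead carbons C3 and C10 are joined by three bridges of two carbons each. The bridge of C5 and C11 is saturated, with C11 a methylene carbon, while the bridges C4-C8 and C6-C9 are each drawn as a double bond. In both reactions two bonds break, C10-C11 and C3-C5, and C5-C11 rises to a double bond. C5, the atom that bears the changed group, is thus an end of the breaking bond C3-C5; C11, at the end of the other breaking bond, bears no such group. The six carbons C3, C6, C9, C10, C4 and C8 leave as benzene, the product common to both members. The second product is the alkene of C5 and C11, with the group still on C5.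

A gap is called only where it is larger than 1.0 kcal/mol; both media use one set of geometries, optimised in the gas phase; the numbers compared are electronic energies at B3LYP-D3(BJ)/def2-SVP; the zero of both barriers is the reactant at its lowest located minimum.

In the gas phase, the dimethylcarbamoyl member has a barrier of 23.0 kcal/mol and the cyanomethyl member one of 28.6 kcal/mol; the dimethylcarbamoyl member's is the lower by 5.6 kcal/mol.

For the dimethylcarbamoyl member the barrier in a conductor-like polarizable continuum model of acetonitrile is 22.4 kcal/mol, for the cyanomethyl member it is 28.5 kcal/mol: the two lie 6.1 kcal/mol apart, and the dimethylcarbamoyl member has the lower barrier.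

The change from the gas phase to the conductor-like model of acetonitrile moves the dimethylcarbamoyl member's barrier by -0.6 kcal/mol and the cyanomethyl member's by -0.1 kcal/mol; with its sign, as the cyanomethyl member's barrier less the dimethylcarbamoyl member's, the gap reads +5.6 kcal/mol and then +6.1 kcal/mol: a move of 0.5 kcal/mol.

Among 130 counted pairs that 110 reactions of the class form, barriers move by 0.6 kcal/mol in the median, gaps by 0.3 kcal/mol, each taken without its sign; in eight of ten pairs the gap moves by 0.8 kcal/mol at most; where the gap is called in the gas phase, in 61 pairs, the order holds in the conductor-like model of acetonitrile in 59, turns in none and is too close to call in 2; this pair is among those counted.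

With a further pair of the class in view, the gap in the conductor-like model of acetonitrile is usually found within 0.8 kcal/mol of the gap in the gas phase; a barrier by itself moves by 0.6 kcal/mol in the median, at least twice as far as a gap (0.3 kcal/mol); the 0.8 kcal/mol comes from the spread of the gaps' moves and says nothing of the error of the continuum model.

Worked on this pair: a move of 0.5 kcal/mol, within the allowance of 0.8 kcal/mol; the dimethylcarbamoyl member has the lower barrier in the gas phase and in the conductor-like model of acetonitrile alike: the order holds.

How often such an estimate holds was counted on some computed cases of the class; for further cases it may hold less often.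

The gas-phase barriers are better taken from ωB97M-V/def2-TZVP, which on the same geometries gives 30.7 kcal/mol for the dimethylcarbamoyl member and 35.6 kcal/mol for the cyanomethyl member.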